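`O=[C:4]=[CH:2]Br.O=[C:6]=[CH:3]C(F)(F)F`

Both reactions join two ketenes, and the structures show at once what they share. One partner is `O=[C:6]=[CH:3]C(F)(F)F` in both, with the trifluoromethyl group on C3, next to the carbonyl carbon C6. The other partner carries a halogen on C2, next to its carbonyl carbon C4: bromine in `O=[C:4]=[CH:2]Br`, fluorine in `O=[C:4]=[CH:2]F`. The two bonds that form are C2-C6 and C4-C3, each joining the substituted end of one ketene to the carbonyl carbon of the other. The products, `O=[C:6]1[C@H:2](Br)[C:4](=O)[C@@H:3]1C(F)(F)F` and `O=[C:4]1[C@H:2](F)[C:6](=O)[C@@H:3]1C(F)(F)F`, are rings of four carbons with two carbonyl groups across from each other, the halogen on one ring carbon and the trifluoromethyl group on the carbon opposite. The one change sits on C2, an atom that gains a bond.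

The forecaster reasoned that the attack of C2 on C6 would be the decisive event. It reasoned that the trifluoromethyl group would make C3 a poor nucleophile and C6 a good electrophile. The forecaster expected bromine to withdraw electron density only mildly and to leave C2 reasonably nucleophilic. Fluorine should drain C2 strongly, and that should make the C2-C6 bond harder to close. Its lone-pair donation was expected to compensate only in part. Bromine's size was thought to carry a mild penalty. The forecaster concluded that the bromo member would have the lower barrier by a clear gap.

Barriers are counted from the separated molecules; unless something else is named they are given in electronic energy, in the gas phase, at ωB97M-V/def2-TZVP//B3LYP-D3(BJ)/def2-SVP. On the order of the two members, the blind forecast that the bromo member would have the lower barrier does not hold: the barrier in electronic energy above the separated molecules at ωB97M-V/def2-TZVP//B3LYP-D3(BJ)/def2-SVP in the gas phase for the bromo member, 17.4 kcal/mol, is higher than that for the fluoro member, 14.1 kcal/mol. The blind forecast of 2.0 kcal/mol for the gap by which the bromo member would lie below the other, both barriers taken in electronic energy above the separated molecules at ωB97M-V/def2-TZVP//B3LYP-D3(BJ)/def2-SVP in the gas phase, came out 5.3 kcal/mol too large. The barrier in electronic energy above the separated molecules at ωB97M-V/def2-TZVP//B3LYP-D3(BJ)/def2-SVP in the gas phase of the fluoro member lies 3.3 kcal/mol below that of the bromo member.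

For the transition states, the bond orders are of Wiberg's kind, in the IAO basis and the charges are IAO charges, at B3LYP-D3(BJ)/def2-SVP. The halogen stands on C2. The bond to ask about next is C2-C6. In the optimised structures, C2-C6 at the transition state of the bromo member, 1.77 Å, is shorter than that bond at the transition state of the fluoro member, 1.82 Å. The other new bond closes the ring between C4 and C3. C4-C3 at the transition state of the fluoro member, 2.84 Å, is longer than that bond at the transition state of the bromo member, 2.70 Å. Each member then has its own balance between the two bonds: at the transition state of the bromo member, C2-C6 is further along than C4-C3, and C2-C6 is further along than C4-C3 at the transition state of the fluoro member. As for the position on the path, the transition state is early in both members.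

Charge is the next question, on the atom that holds the halogen: the charge on C2 at the transition state of the fluoro member, 0.05 e, is more positive than that at the transition state of the bromo member, -0.30 e. On the remaining reacting carbons, the two members are about the same in the charge on C4, the charge on C3 and the charge on C6, all at the transition state. At the end of the step, the reaction energy in electronic energy between the separate, relaxed molecules of the two sides at ωB97M-V/def2-TZVP//B3LYP-D3(BJ)/def2-SVP in the gas phase for the fluoro member, -31.9 kcal/mol, is lower than that for the bromo member, -26.1 kcal/mol. The calculation also has a second pair of barriers: the barrier in electronic energy above the separated molecules at B3LYP-D3(BJ)/def2-SVP in the gas phase for the bromo member, 12.8 kcal/mol, is higher than that for the fluoro member, 9.9 kcal/mol.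

Does the barrier go along with the C4-C3 distance at the transition state in this pair?

In this pair the lower barrier in electronic energy above the separated molecules at ωB97M-V/def2-TZVP//B3LYP-D3(BJ)/def2-SVP in the gas phase goes with the longer C4-C3 distance at the transition state.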